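In `N#Cc1ccc([C@H:4]2[CH2:8][CH:9]=[N:1]2)cc1`, C4 carries one hydrogen and a phenyl ring, and that phenyl ring bears a cyano group para to its point of attachment. C4 is also bonded to N1 and to C8, and as drawn it is a stereocentre. C8 is a methylene carbon with two hydrogens and no other group. C9 carries one hydrogen and is the carbon end of the double bond to N1. N1 itself carries no group. The molecule is thus built around a four-membered ring of three carbons and one nitrogen, with one carbon-nitrogen double bond inside the ring and the aryl group as its only substituent. The cyano group stands at the far end of the phenyl ring, outside the set of atoms whose bonds change.

The reaction opens this ring. C8-C4 breaks, so the ring becomes a chain that runs from C4 through N1 and C9 to C8. In the same step, N1-C4 rises to a double bond, C8-C9 rises to a double bond, and C9-N1 drops to a single bond. No new bond appears between atoms that were apart in the reactant, and no hydrogen moves.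

The product is `[CH2:8]=[CH:9]/[N:1]=[CH:4]/c1ccc(C#N)cc1`, an open chain with two double bonds joined through the single bond at N1. C8 is now a terminal methylene end, and C9, with its one hydrogen, links that end to N1, so nitrogen carries a vinyl group. C4 keeps its hydrogen and its aryl group, and it is no longer a stereocentre. The double bond at C4 is drawn in the (E) form, and the cyano group remains para on the phenyl ring, which now hangs on the imine carbon.

46 reactions that we have computed ourselves make up a card of this reaction's class: each, as drawn, a four-electron ring opening of a 1-azetine, each with a path that joins its two ends; all of them are computed here along the path that forms the new carbon-nitrogen double bond in the (E) form, and start from a 1-azetine with a group at position 4, the saturated carbon on nitrogen. The level is ωB97M-V/def2-TZVP//B3LYP-D3(BJ)/def2-SVP in the gas phase, the energies are electronic, and a barrier counts from the minimum at the reactant end of the path. Eight of ten barriers of the card lie between 26.7 kcal/mol and 34.4 kcal/mol; the median is 30.6 kcal/mol. As an estimate for a member left out, the median of the others has a mean absolute error of 2.3 kcal/mol; for 59% of the members it lies within two kcal/mol. The card's estimate for this reaction, made without it, comes to 30.6 kcal/mol. Computed for this reaction itself, the barrier is 30.6 kcal/mol. That lies inside the span of the card's middle eight tenths. The estimate came out exactly right, to the tenth; the card's mean error is 2.3 kcal/mol. At the saddle point, for C8-C4 the card's middle eight tenths run from 2.06 Å to 2.11 Å, the card's estimate is 2.09 Å, the calculated length 2.10 Å. As judged by how far its bonds have changed, the saddle point is central.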